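Bonds to make and break in `C1CC[CH:3]=[C:7]([CH:6]=[CH2:5])C1.[CH2:9]=[S:1]>>C1CC[C@@H:3]2[C:7](=[CH:6][CH2:5][CH2:9][S:1]2)C1`: C5-C9 and C3-S1 form, while C3-C7, C5-C6 and C9-S1 each drop to a single bond. The step drawn here, read from left to right, is a hetero-Diels-Alder reaction of a diene with a thiocarbonyl compound. The diene `[CH2:5]=[CH:6][C:7]1=[CH:3]CCCC1` is a six-membered carbon ring with a double bond between C3 and C7, and a vinyl group, made up of C6 and C5, sits on C7. C3 carries one hydrogen and a ring methylene. C7 carries no hydrogen, and its three neighbours are C3, C6 and a ring methylene. C5 is the terminal methylene of the vinyl group. The partner `[CH2:9]=[S:1]` has C9 as a methylene carbon double-bonded to S1, and S1 has no other substituent. The product side is one molecule, the bicycle `[CH:6]1=[C:7]2CCCC[C@H:3]2[S:1][CH2:9][CH2:5]1`. C6-C7 rises to a double bond. The new ring has six members, running C3, C7, C6, C5, C9, S1, and it contains one sulfur atom. It shares the C3-C7 bond with the carbon ring of the diene. C3 is a stereocentre in the product, drawn with one configuration, and its substituents are S1, C7, a ring methylene and a hydrogen. C5 and C9 are adjacent methylene carbons in the product. A reaction energy is the difference between the separate, relaxed molecules of the two sides; all energies are electronic energies in the gas phase; the geometries come from B3LYP-D3(BJ)/def2-SVP and stay the same at both levels. From B3LYP-D3(BJ)/def2-SVP to B3LYP-D3(BJ)/def2-TZVP this step's reaction energy goes from -46.4 kcal/mol to -41.3 kcal/mol; that is a shift of +5.1 kcal/mol. In this class, with 160 steps counted, shifts run from +4.4 kcal/mol to +6.3 kcal/mol in eight cases of ten, with a median of +5.4 kcal/mol; among those counted, this step lies inside that span. For a further step in this class, the reaction energy at B3LYP-D3(BJ)/def2-TZVP is estimated as the one at B3LYP-D3(BJ)/def2-SVP plus 5.4 kcal/mol, give or take 1.0 kcal/mol, that span's farthest reach from its median; it is the shift's spread that the margin measures: how near either level comes to the true value is another matter. On this step: -46.4 kcal/mol plus 5.4 kcal/mol gives -41.0 kcal/mol; the calculation at B3LYP-D3(BJ)/def2-TZVP has -41.3 kcal/mol; the two values lie 0.3 kcal/mol apart, inside the margin; the rule aside, 5.1 kcal/mol separates the value at B3LYP-D3(BJ)/def2-SVP from the value at B3LYP-D3(BJ)/def2-TZVP.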